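The forecaster thought first of an allyl group that would migrate from oxygen to carbon in one pericyclic shift. The reactant `O=[N+]([O-])/[CH:1]=[CH:7]/[O:2][CH2:9][CH:4]=[CH2:5]` is an allyl ether of a nitro-substituted enol, and the product `O=[N+]([O-])[C@@H:1]([CH2:5][CH:4]=[CH2:9])[CH:7]=[O:2]` is an aldehyde that carries the nitro group and the allyl chain on the same carbon. Read from the drawn structures, O2-C9 breaks and C1-C5 forms. C7-O2 rises to a double bond and C1-C7 drops to a single bond. In the allyl part, C9-C4 rises to a double bond and C4-C5 drops to a single bond. The six atoms O2, C7, C1, C5, C4 and C9 are the ones that take part, and the nitro group stands on C1.

The forecaster reasoned that the nitro group, conjugated through the enol ether, would stabilise the starting material somewhat. The forecaster pictured a transition state in which the two bond changes would be unequal in progress. It reasoned that the fragment of O2, C7 and C1 would carry partial negative charge, while the allyl fragment was expected to carry partial positive charge. The forecaster argued that the nitro group should stabilise this negative charge. The breaking bond was therefore expected to be stretched beyond its normal length, and the forming bond was expected to remain long. For the barrier, the forecaster expected a lowering against an unsubstituted allyl vinyl ether. It reasoned that the stabilised reactant would pull the other way, so that the lowering should stay moderate. The forecaster judged that a transition state with one bond partly broken and the other beginning to form would lie midway along the path.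

In the calculation the reacting atoms form a chair-shaped ring of six atoms at the saddle point, which has a single imaginary frequency of 407i cm-1. The geometry of the forming bond comes next. The optimised structure has C1-C5 measuring 2.36 Å at the transition state, against C1-C5 measuring 1.55 Å at the product end of the path. On this distance, the blind forecast of 2.35 Å for C1-C5 at the transition state was 0.01 Å too short, which counts as a hit. The ether bond starts with O2-C9 measuring 1.44 Å at the reactant end of the path, and the saddle point shows O2-C9 measuring 1.94 Å at the transition state. The forecast of 1.98 Å for O2-C9 was 0.04 Å too long, which counts as a hit.

Distances alone leave open how much bonding is present, and a convention is needed for that: the charges are IAO charges and the bond orders are of Wiberg's kind, in the IAO basis, at B3LYP-D3(BJ)/def2-SVP. The two bonds that form and break show a C1-C5 bond order of 0.27 at the transition state and an O2-C9 bond order of 0.41. The four bonds around them can be read in pairs. The enol side has a C7-O2 bond order of 1.44 and a C1-C7 bond order of 1.43. The allyl side has a C9-C4 bond order of 1.38 and a C4-C5 bond order of 1.56. Expressed as progress, C1-C5 stands at 28% of its change in bond order, and O2-C9 stands at 55% of its change in bond order. Across both, the two forming and breaking bonds have made 42% of their change in bond order on average. Where the saddle point lies on the path is then settled: the blind forecast that the transition state would be central holds: the saddle point is central.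

The energies remain. Their convention is this: the level is B3LYP-D3(BJ)/def2-TZVP//B3LYP-D3(BJ)/def2-SVP in the gas phase and the energies are given in free energy (harmonic, 1 atm), unless something else is named; a barrier is counted from the reactant at its lowest located minimum. For the whole step the calculation finds a reaction energy of -13.9 kcal/mol in free energy (harmonic, 1 atm) between the separate, relaxed molecules of the two sides at B3LYP-D3(BJ)/def2-TZVP//B3LYP-D3(BJ)/def2-SVP in the gas phase. The climb to the chair comes out as a 25.7 kcal/mol barrier in free energy (harmonic, 1 atm) above the reactant at its lowest located minimum at B3LYP-D3(BJ)/def2-TZVP//B3LYP-D3(BJ)/def2-SVP in the gas phase. As to this height, the blind forecast of 24.5 kcal/mol for the barrier in free energy (harmonic, 1 atm) above the reactant at its lowest located minimum at B3LYP-D3(BJ)/def2-TZVP//B3LYP-D3(BJ)/def2-SVP in the gas phase was 1.2 kcal/mol too low, which counts as a hit.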